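Notes to self on the oxygen transfer from `C[C:1](=[O:5])[O:10][OH:9]` to `[CH2:3]=[CH:2]OC`. Start with what sits where. In the alkene, C2 carries a methoxy group and one hydrogen, while C3 is a plain methylene end. In the peracid, C1 carries a methyl group, the carbonyl oxygen O5 and the peroxide oxygen O10. O10 is joined to O9, and O9 holds H9. The labelled reaction is `CO[CH:2]=[CH2:3].C[C:1](=[O:5])[O:10][OH:9]>>CO[C@@H:2]1[CH2:3][O:9]1.C[C:1]([OH:5])=[O:10]`.

Reading the products against the reactants gives the list of changes. C3-O9 forms and C2-O9 forms, so a three-membered ring closes with O9 as its oxygen. O9-O10 breaks. O9-H9 breaks and H9-O5 forms, which puts the hydrogen on the former carbonyl oxygen. The second product is `CC(=O)O`, the first `CO[C@@H]1CO1`.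

What would one guess from the structures alone? The forecaster reasoned that the methoxy group on C2 makes the double bond strongly nucleophilic, so that the oxygen transfer should be easy. The forecaster thought that the methyl group on C1 tempers the peracid slightly, but it reasoned that the effect on the alkene side would outweigh this. On that ground it expected an easy climb from the complex. With such an alkene the transition state was expected to come early. The forecaster pictured all bond changes as one cyclic event with no intermediate, and it expected the hydrogen shift to complete as a smooth continuation. For the hydrogen itself, the forecaster reasoned that O9-H9 would weaken as O9 picks up its new bonds. It thought that H9 would settle onto O5 only once O5 had gained charge, so the breaking should precede the forming.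

Conventions, needed from here on: the level is B3LYP-D3(BJ)/def2-SVP in the gas phase and the energies are given in electronic energy, unless something else is named; a barrier is counted from the complex of the two partners. Also, bond orders are Wiberg bond orders in the IAO basis.

Now walk the path. The place to look is the top of the hill, and there the thing to check is how O9 stands between O10 and the two carbons, and where H9 is. In the calculation, 30% into the stretch of the path in which the bonds change, the electronic energy at B3LYP-D3(BJ)/def2-SVP in the gas phase stands at 18.5 kcal/mol above the complex of the two partners; C3-O9 is 1.96 Å long (bond order 0.39), C2-O9 is 2.38 Å long (0.14), H9-O5 is 1.65 Å long (0.15), O9-H9 is 1.01 Å long (0.72), O9-O10 is 1.85 Å long (0.49). As for the location of the saddle point, the transition state lies at 30% of the stretch of the path in which the bonds change. On that question: the blind forecast that the transition state would be early holds: judged by how far the bond changes have come, the transition state is early.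

The height of the hill comes next. The calculation gives a barrier of 18.5 kcal/mol in electronic energy above the complex of the two partners at B3LYP-D3(BJ)/def2-SVP in the gas phase. A single point on the same geometry gives a barrier of 28.1 kcal/mol in electronic energy above the complex of the two partners at ωB97M-V/def2-TZVP//B3LYP-D3(BJ)/def2-SVP in the gas phase. On the height: the blind forecast of 11.0 kcal/mol for the barrier in electronic energy above the complex of the two partners at B3LYP-D3(BJ)/def2-SVP in the gas phase came out 7.5 kcal/mol too low.

Past the top, what remains to watch is the second ring bond and the hydrogen. Which of the two carbons gets its oxygen bond first? In the calculation, along the path C3-O9 changes before C2-O9. For the peroxide bond and the hydrogen, along the path O9-O10 changes before O9-H9. The two halfway marks of the hydrogen transfer are worth writing down: O9-H9 reaches half of its change at 73% of the stretch of the path in which the bonds change, and H9-O5 reaches half of its change at 73% of that stretch. On the sequence within the hydrogen transfer: the blind forecast that O9-H9 would change before H9-O5 along the path does not hold: along the path H9-O5 and O9-H9 change together.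

Now go to the product end of the stretch and look at the ring, at H9 and at the distance between the two former peroxide oxygens. There, 96% into the stretch of the path in which the bonds change, the electronic energy at B3LYP-D3(BJ)/def2-SVP in the gas phase stands at -25.9 kcal/mol above the complex of the two partners; C3-O9 is 1.39 Å long (bond order 0.97), C2-O9 is 1.79 Å long (0.65), H9-O5 is 1.00 Å long (0.70), O9-H9 is 1.59 Å long (0.16), O9-O10 is 2.48 Å long (0.01).

Is there any pause on the way between these points? On the shape of the path: the blind forecast that the path would run in one stage holds: along the path the bonds change in one stage.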